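Start with the ring in which the bonds change, a ring of four reacting atoms at the saddle point, and read it off the drawing: `[NH:2]=[CH2:7].O=[C:8](O)[NH2:9]>>O=[C:8](O)[NH:2][CH2:7][NH2:9]`. This step is classed by the bonds that change in it: two carbon-nitrogen bonds form, a carbon-nitrogen bond breaks and a carbon-nitrogen double bond becomes a single bond; the other members are steps that start from two molecules, taken from a public data set and computed anew, that share this pattern. For the class it counts which bonds change and which of them share an atom, nothing else in the molecules; no member has more than 10 non-hydrogen atoms. What is the first molecule? It is methanimine, `[NH:2]=[CH2:7]`: the methylene carbon C7 is doubly bonded to N2, and N2 bears one hydrogen. And the second? It is carbamic acid, `O=[C:8](O)[NH2:9]`: C8 is a carbonyl carbon that bears a hydroxyl group and the amino nitrogen N9, and N9 bears two hydrogens. Which atoms make the ring? You have N2, C7, N9 and C8, and each of its four sides is a bond that changes. Take the amino nitrogen: C7-N9 forms and C8-N9 breaks. Take the imine nitrogen: N2-C8 forms, and C7-N2 drops to a single bond. What is new in the product, `O=[C:8](O)[NH:2][CH2:7][NH2:9]`? C7 now stands between N2 and N9 on two single bonds, N2 links it to the carbonyl carbon C8, and N9 ends the chain as an amino group. Measured from the separated molecules, the two barriers share one level, B3LYP-D3(BJ)/def2-SVP, which also gave geometries and harmonic frequencies; each gas counts as ideal, 1 atm, 298.15 K; in this class two molecules meet at the saddle point. From electronic to Gibbs free energy a barrier adds three changes: zero-point energy, thermal enthalpy, and entropy times minus the temperature. The electronic barrier of this step, 46.2 kcal/mol, becomes 60.1 kcal/mol in free energy: the correction amounts to +13.9 kcal/mol. +13.4 kcal/mol is the entropy term by itself: where two molecules moved and turned freely, one unit does so at the saddle point, and the rest has become vibration. In the 102 steps counted for this class the median correction is +13.9 kcal/mol, four in five from +12.0 kcal/mol to +15.1 kcal/mol; this step's correction lies inside that range. Adding 13.9 kcal/mol to the electronic barrier of each of these steps gave the one in free energy to within 1.9 kcal/mol in at least four cases in five: the margin to keep. For this step the sum is 60.1 kcal/mol, the computed barrier 60.1 kcal/mol: a gap of 0.0 kcal/mol, inside the margin.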